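Let us stand at the reactant end, where the two molecules are still as drawn. On the left of the board we have `C[N-:9][N+:3]#[C:8]C(F)(F)F`, a chain of three reacting atoms: N9 carries a methyl group and the formal negative charge, N3 in the middle carries the formal positive charge, and C8 at the other end bears the trifluoromethyl group. On the right we have `C[C:7]#[CH:5]`, with a methyl group on C7 and a hydrogen on C5. The product is `C[n:9]1[n:3][c:8](C(F)(F)F)[c:7](C)[cH:5]1`, a ring of five atoms as drawn.

What has to happen is read off the two drawings. C8-C7 forms, and N9-C5 forms. The triple bond C8-N3 and the triple bond C7-C5 both end up inside the ring. The methyl-bearing carbon C7 ends up next to the carbon with the trifluoromethyl group, and the hydrogen-bearing C5 ends up on the methylated nitrogen.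

We write three questions beside the scheme. Where on the path does the transition state lie? How high is it? And how far has each of the two new bonds come when we get there?

Two conventions go on the board, so that we all mean the same thing: by bond order is meant the Wiberg bond order in the IAO basis. And for the energies, the level is B3LYP-D3(BJ)/def2-SVP in the gas phase and the energies are given in electronic energy, unless something else is named; a barrier is counted from the complex of the two partners.

Now we walk along the path. As for its overall form, the path runs in one stage. The place to stop is the top, and what we look at there is the two gaps across which the ends of the three-atom chain face the two alkyne carbons: 20% into the stretch of the path in which the bonds change, the electronic energy at B3LYP-D3(BJ)/def2-SVP in the gas phase stands at 10.6 kcal/mol above the complex of the two partners; C8-C7 is 2.34 Å long (bond order 0.22), N9-C5 is 2.44 Å long (0.19). The reacting atoms form a ring of five atoms at this saddle point. For the location, judged by how far the bond changes have come, the transition state is early. On the two new bonds, at the transition state, C8-C7 and N9-C5 are about equally far along.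

The height question comes next. The calculation gives a barrier in electronic energy above the complex of the two partners at B3LYP-D3(BJ)/def2-SVP in the gas phase that comes to 10.6 kcal/mol. Single points on the same geometries give a barrier in electronic energy above the complex of the two partners at ωB97M-V/def2-TZVP//B3LYP-D3(BJ)/def2-SVP in the gas phase that comes to 13.3 kcal/mol.

From the top we move on toward the product. What we want to see next is the same pair of gaps, C8 to C7 and N9 to C5, at a point near the middle of the stretch, along with where the energy stands relative to our zero. There, 49% into the stretch of the path in which the bonds change, the electronic energy at B3LYP-D3(BJ)/def2-SVP in the gas phase stands at 6.5 kcal/mol below the complex of the two partners; C8-C7 is 1.93 Å long (bond order 0.69), N9-C5 is 2.12 Å long (0.58).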